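Read the open chain `C/[CH:9]=[CH:8]/[C:4](N)=[C:3](/C)N` from one end to the other. C9 is a terminal alkene carbon that bears a methyl group and a hydrogen. Its neighbour C8 bears only a hydrogen. C4 carries an amino group, and C3 carries both an amino group and a methyl group. The four labelled carbons make up a chain of two double bonds joined by a single one.

Which bonds must change to reach `C[CH:9]1[CH:8]=[C:4](N)[C:3]1(C)N`? The ends of the chain are joined: C3-C9 forms, and this closes a ring of four atoms. C4-C3 drops to a single bond, and so does C8-C9. C4-C8 rises to a double bond. Nothing breaks. In the product C3 is a saturated ring carbon with four substituents, and only the amino group on C4 still sits on a double bond.

What would one expect from these structures alone? The forecaster reasoned that the two end carbons would turn in the same sense and join in a single event with no intermediate. It reasoned that the small ring would be costly and that the open chain would give up the conjugation of its double bonds. The forecaster thought that the two amino groups should support the open form more than the closed one. The forecaster concluded that the closure should cost energy overall, and it inferred that the ring would be almost made at the top of the path. The forecaster argued that all these costs should add to the climb.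

Now follow the path itself, with two conventions fixed beforehand. On the energies: unless something else is named, an energy here is an electronic energy at B3LYP-D3(BJ)/def2-SVP in the gas phase, and a barrier is counted from the minimum at the reactant end of the path. On the bonds: by bond order is meant the Wiberg bond order in the IAO basis.

How does the molecule stand close below the top? The thing to watch is the gap between the two chain ends, and the calculation gives that at 49% of the stretch of the path in which the bonds change the electronic energy at B3LYP-D3(BJ)/def2-SVP in the gas phase is 43.3 kcal/mol above the minimum at the reactant end of the path, with C3-C9 at 2.26 Å (bond order 0.44).

Where does the top lie? According to the calculation, the transition state lies at 53% of the stretch of the path in which the bonds change. On its position: the blind forecast that the transition state would be late does not hold: judged by how far the bond changes have come, the transition state is central.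

How high is the top? The calculation gives a barrier of 43.5 kcal/mol in electronic energy above the minimum at the reactant end of the path at B3LYP-D3(BJ)/def2-SVP in the gas phase. A second treatment on the same geometry gives a barrier of 44.2 kcal/mol in electronic energy above the minimum at the reactant end of the path at ωB97M-V/def2-TZVP//B3LYP-D3(BJ)/def2-SVP in the gas phase. On the height: the blind forecast of 44.0 kcal/mol for the barrier in electronic energy above the minimum at the reactant end of the path at B3LYP-D3(BJ)/def2-SVP in the gas phase came out 0.5 kcal/mol too high, which counts as a hit.

What remains to look at beyond the top is the ring near the product end. There the calculation gives that at 95% of the stretch of the path in which the bonds change the electronic energy at B3LYP-D3(BJ)/def2-SVP in the gas phase is 27.9 kcal/mol above the minimum at the reactant end of the path, with C3-C9 at 1.76 Å (bond order 0.87).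

Does anything interrupt the path between its two ends? On its shape: the blind forecast that the path would run in one stage holds: the path runs in one stage.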